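What could the forecaster see? It had the drawn structures and the bonds that change. It had no length, no energy and no optimised geometry. So the reasoning has to begin where it began, with the drawing: `O=C[C@@H]1[C@@H](C(F)(F)F)[C@H:5]2[CH:1]=[N:9][C@@H:2]1[N:7]=[N:3]2>>O=C[C@@H]1[C@@H](C(F)(F)F)[CH:5]=[CH:1][N:9]=[CH:2]1.[N:3]#[N:7]`.

As drawn, from left to right, this step is a retro-Diels-Alder loss of dinitrogen from the bicyclic adduct of an azine and an alkene.

What can be read off that drawing? In the reactant, C5 and C2 are the two bridgeheads. Three bridges join them: the azo unit of N3 and N7, the unit of C1 and N9, and a pair of saturated carbons, one carrying the aldehyde group and the other the trifluoromethyl group. The six-membered ring made up of C5, C1, N9, C2 and those two saturated carbons stays intact in the product. Two bonds break, C5-N3 and N7-C2, so the azo unit leaves as dinitrogen. In the ring that remains, C5-C1 rises to a double bond, C2-N9 rises to a double bond and N9-C1 drops to a single bond. N3-N7 rises to a triple bond.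

From there the forecaster had to argue without numbers. The forecaster thought dinitrogen an excellent leaving fragment. It also expected the product ring to be more relaxed than the bicyclic reactant. The forecaster concluded that the step should be strongly exergonic. An exergonic step of that strength should have an early transition state, with both breaking bonds still only moderately stretched. The forecaster reasoned that this product would offer less driving force than a case ending in an aromatic ring. The forecaster inferred a definite figure for the barrier from that comparison.

Those are claims about a saddle point and its height, and a drawing cannot test them. Each one needs its own number, and the geometry comes first.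

How long are the two bonds before anything happens? The optimised reactant has C5-N3 at 1.51 Å at the reactant end of the path and N7-C2 at 1.51 Å. The saddle point that belongs to this step carries a single imaginary frequency of 502i cm-1. Across it, the calculation has C5-N3 at 1.86 Å at the transition state, and the forecast of 2.15 Å for C5-N3 is 0.29 Å longer than the calculated value. The other bridge bond stands with N7-C2 at 1.79 Å, and the forecast of 2.05 Å for N7-C2 is 0.26 Å longer than the calculated value.

A length by itself leaves open how far a bond has travelled toward breaking, and for that a second measure is needed. Here the charges are IAO charges and the bond orders are of Wiberg's kind, in the IAO basis, at B3LYP-D3(BJ)/def2-SVP. The saddle point shows a C5-N3 bond order of 0.56 at the transition state and an N7-C2 bond order of 0.59. Set against the distance each bond has to cover, C5-N3 has covered 40% of the way to its product bond order, and N7-C2 has covered 37% of the way to its product bond order. On average the two breaking bonds stand at 38% of their change in bond order. The blind forecast that the transition state would be early holds: the transition state is early.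

Do the two bonds go as a pair, or does one run away from the other? At the transition state, C5-N3 and N7-C2 are about equally far along, and the structure has a synchronicity of 0.96 at the transition state. In the motion across the saddle, of the stretching of the two breaking bonds in the imaginary mode, C5-N3 makes up 51%, and of the stretching of the two breaking bonds in the imaginary mode, N7-C2 makes up 49%. Along the path C5-N3 and N7-C2 change together, and the path runs in one stage.

What of the remaining bonds on the way to the product? Within the ring, the saddle point shows a C5-C1 bond order of 1.25 at the transition state, a C2-N9 bond order of 1.28 and an N9-C1 bond order of 1.58. The leaving pair has an N3-N7 bond order of 2.34.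

Does the azo unit carry charge away as it goes? The calculation has N3 with a charge of -0.09 e at the reactant end of the path and N3 with a charge of -0.05 e at the transition state. On the other nitrogen it has N7 with a charge of -0.11 e at the reactant end of the path and N7 with a charge of -0.07 e at the transition state.

That leaves the energies, and a sceptic will ask what they refer to. Here, unless the sentence names something else, read every energy as free energy (low modes after Grimme, 1 M) at ωB97M-V/def2-TZVP on geometries from B3LYP-D3(BJ)/def2-SVP in the gas phase and every barrier as measured from the minimum at the reactant end of the path. How much does the whole step release? The two ends of the path are separated by a reaction energy of -41.4 kcal/mol at ωB97M-V/def2-TZVP//B3LYP-D3(BJ)/def2-SVP in the gas phase, in free energy (low modes after Grimme, 1 M), between the minima at the two ends of the path.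

The height of the saddle is the remaining question, and one functional alone is thin evidence for it. The barrier in free energy (low modes after Grimme, 1 M) above the minimum at the reactant end of the path in the gas phase, always with the saddle point and the minima on both sides as optimised at B3LYP-D3(BJ)/def2-SVP, comes to 5.1 kcal/mol at B3LYP-D3(BJ)/def2-SVP, 4.9 kcal/mol at B3LYP/6-31G(d), 7.2 kcal/mol at M06-2X/6-311+G(d,p), 7.0 kcal/mol at M06-2X/def2-TZVP and 8.4 kcal/mol at ωB97M-V/def2-TZVP. The blind forecast of 20.0 kcal/mol for the barrier in free energy (low modes after Grimme, 1 M) above the minimum at the reactant end of the path at ωB97M-V/def2-TZVP//B3LYP-D3(BJ)/def2-SVP in the gas phase lies 11.6 kcal/mol over the calculated value.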